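Let us take stock of what the forecaster could see, and what not. It had the drawn structures, the list of bonds that change, the method and the medium. It had no number from any calculation. You are in the same position for a moment, so look at the reactant `C#[C:6][C@@H:7](C)[CH2:2][OH:5]` and at the two products, `C[CH2:7][CH:2]=[O:5]` and `C#[CH:6]`.

What must happen between these pictures? C7-C6 breaks. O5-H5 breaks, and C6-H5 forms. C2-H2 breaks, and C7-H2 forms. C2-O5 rises to a double bond. The reacting atoms close a ring of six at the saddle point.

How did the forecaster reason from there? The forecaster reasoned that a carbon-carbon bond and an oxygen-hydrogen bond would have to be given up before the carbonyl group and the new bonds to hydrogen could pay for them. It thought the alkyne carbon a poor place for a hydrogen to land. The forecaster held that the methyl group on C7 should help slightly, and that the lone pair on oxygen should ease the loss of H2. On the position, the forecaster argued that the products should lie above the reactant. With two hydrogens shifting and the carbon-carbon bond partly broken, it expected a symmetric arrangement, with C2-H2 stretched and C6-H5 still long.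

Now the saddle point itself. What do the distances look like? The calculation gives lengths of 1.77 Å for C7-H2 and 1.18 Å for C6-H5 and 1.16 Å for C2-H2 and 1.50 Å for O5-H5 and 2.18 Å for C7-C6 at the transition state. For comparison, the calculation gives a C2-H2 distance of 1.09 Å in the reactant as the data set optimised it, an O5-H5 distance of 0.96 Å and a C7-C6 distance of 1.47 Å. On the other side it gives a C6-H5 distance of 1.07 Å in the products as the data set optimised them together and a C7-H2 distance of 1.10 Å. The vibrational analysis gives a single imaginary frequency of 791i cm-1.

Distances are one measure; how far has each bond come? A word on definitions before we answer: charges are IAO charges and bond orders are Wiberg bond orders in the IAO basis, at B3LYP-D3(BJ)/def2-SVP on the data set's geometries. For the hydroxyl hydrogen, O5-H5 stands at 77% of its change in bond order at the transition state, and C6-H5 stands at 76% of its change in bond order. For the carbon-carbon bond, C7-C6 stands at 72% of its change in bond order. For the other hydrogen, C2-H2 stands at 24% of its change in bond order, and C7-H2 stands at 17% of its change in bond order. Between the two hydrogens the calculation finds that at the transition state, C6-H5 is further along than C2-H2, and that O5-H5 is further along than C7-H2 at the transition state. In this respect the arrangement is less symmetric than the forecaster expected. Over the whole set, on average the several forming and breaking bonds stand at 53% of their change in bond order at the transition state, and the calculation gives a synchronicity of 0.69 at the transition state.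

Where does the charge sit? The calculation gives C6 with a charge of -0.03 e in the reactant as the data set optimised it and H5 with a charge of 0.34 e. At the saddle point it gives C6 with a charge of -0.20 e at the transition state and H5 with a charge of 0.22 e.

Now we need energies, and here is the convention: energies are given in electronic energy at ωB97X-D3/def2-TZVP in the gas phase, unless something else is named, and a barrier is counted from the reactant as the data set optimised it. The energies at ωB97X-D3/def2-TZVP are those of the data set of Grambow, Pattanaik and Green; the set checked that the motion of the imaginary mode fits the bonds that change and reports no path followed down from the saddle point; bond orders, charges and any energy named at B3LYP-D3(BJ)/def2-SVP are ours, on the data set's geometries. How high is the climb? The calculation gives a 90.0 kcal/mol barrier in electronic energy at ωB97X-D3/def2-TZVP in the gas phase (above the reactant as the data set optimised it). Between the two sides it gives a reaction energy of 13.3 kcal/mol in electronic energy at ωB97X-D3/def2-TZVP in the gas phase (between the two sides as the data set optimised them). For the way back it gives a reverse barrier of 76.6 kcal/mol in electronic energy at ωB97X-D3/def2-TZVP in the gas phase (above the products as the data set optimised them together, as one complex).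

Now go through the guesses one at a time with me. On the height: the blind forecast of 52.0 kcal/mol for the barrier in electronic energy at ωB97X-D3/def2-TZVP in the gas phase (above the reactant as the data set optimised it) came out 38.0 kcal/mol too low. On the position of the saddle point: the blind forecast that the transition state would be central holds: the transition state is central. On the bond that takes up the hydroxyl hydrogen: the blind forecast of 1.45 Å for C6-H5 at the transition state came out 0.27 Å too long. On the bond from the carbinol carbon to its hydrogen: the forecast of 1.38 Å for C2-H2 came out 0.22 Å too long.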